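`N[C:5](=[O:8])[CH2:7][C:2](N)=O`

Both members carry two primary amide groups on one saturated carbon, C7. In the hydrogen member, `N[C:5](=[O:8])[CH2:7][C:2](N)=O`, C7 is a methylene group; in the amino member, `N[C:2](=O)[CH:7](N)[C:5](N)=[O:8]`, one of its hydrogens is replaced by an amino group. Nothing else is changed.

Where does the changed group sit? C7 is itself a reacting atom. The carbamoyl carbon C2 leaves C7 and lands on the amide oxygen O8. The hydrogen member ends as `[CH2:7]=[C:5](N)[O:8][C:2](N)=O`, the amino member as `N/[CH:7]=[C:5](\N)[O:8][C:2](N)=O`. The reacting atoms C2, C7, C5 and O8 form a ring of four atoms at the transition state.

What would one expect of the amino group? The forecaster reasoned that its lone pair would repel negative charge building on C7, an effect that should work against the reaction. It also thought that the same lone pair could donate into the stretching bond from C2 to C7 and weaken it from the start. The forecaster argued that the hydrogens on the new nitrogen could reach the carbonyl oxygen on C2 and steady the migrating group. In the forecaster's view the helping effects should outweigh the repulsion, so the amino member was expected to have the lower barrier.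

A convention comes in here: unless something else is named, an energy here is an electronic energy at ωB97M-V/def2-TZVP on geometries from B3LYP-D3(BJ)/def2-SVP in the gas phase, and a barrier is counted from the minimum at the reactant end of the path. On the question of which member, the blind forecast that the amino member would have the lower barrier does not hold: the barrier in electronic energy above the minimum at the reactant end of the path at ωB97M-V/def2-TZVP//B3LYP-D3(BJ)/def2-SVP in the gas phase for the hydrogen member, 68.4 kcal/mol, is lower than that for the amino member, 71.1 kcal/mol. The barrier in electronic energy above the minimum at the reactant end of the path at ωB97M-V/def2-TZVP//B3LYP-D3(BJ)/def2-SVP in the gas phase of the amino member lies 2.7 kcal/mol above that of the hydrogen member. As for the size of the gap, the blind forecast of 3.0 kcal/mol for the gap by which the amino member would lie below the other, both barriers taken in electronic energy above the minimum at the reactant end of the path at ωB97M-V/def2-TZVP//B3LYP-D3(BJ)/def2-SVP in the gas phase, came out 5.7 kcal/mol too large.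

The amino group stands on C7. The bond to ask about next is the one that C7 gives up. In length, C7-C2 at the transition state of the hydrogen member, 2.13 Å, and C2-C7 at the transition state of the amino member, 2.14 Å, are about the same. For how far it has changed a definition is needed: the bond orders are of Wiberg's kind, in the IAO basis, at B3LYP-D3(BJ)/def2-SVP. By that count, the share of its change in bond order that C7-C2 has made at the transition state of the hydrogen member, 62%, and the share of its change in bond order that C2-C7 has made at the transition state of the amino member, 64%, are about the same.

How does the new bond to oxygen stand? The saddle point of the hydrogen member has C2-O8 measuring 1.74 Å at the transition state of the hydrogen member, and that of the amino member has C2-O8 measuring 1.71 Å at the transition state of the amino member. In bond order, the share of its change in bond order that C2-O8 has made at the transition state of the hydrogen member, 47%, and that at the transition state of the amino member, 51%, are about the same.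

Where on the path does the saddle point lie? By the calculation, the transition state is central in both members.

Where does the step end? At the product minima, the reaction energy in electronic energy between the minima at the two ends of the path at ωB97M-V/def2-TZVP//B3LYP-D3(BJ)/def2-SVP in the gas phase for the amino member, 27.9 kcal/mol, is higher than that for the hydrogen member, 23.5 kcal/mol.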